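A: Here is the step: `COC(=O)C[C:4]#[N+:1][CH-:8]/[C:9](C)=[N:7]/C1CC1>>COC(=O)C[c:4]1[n:1][cH:8][c:9](C)[n:7]1C1CC1`. On C4 sits a methylene group that carries the ester group, and C4 is joined by a triple bond to N1, which bears the positive charge. N1 is bonded to C8, a carbon with one hydrogen and the negative charge. C9 carries a methyl group and is double-bonded to N7, and N7 carries the cyclopropyl group.

B: So C4 and N7 are the two ends of the chain. Which bond is new?

A: C4-N7 forms, so a ring closes. The product has a five-membered ring.

B: What does the drawing give for the bonds already there?

A: C9-N7 drops to a single bond and C8-C9 rises to a double bond. C4-N1, drawn triple on the left, is a ring bond on the right. The step drawn here, read from left to right, is a ring closure of a C-imidoyl nitrile ylide to an imidazole.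

B: Where do the structures come from?

A: The saddle point and the minima on both sides were optimised at B3LYP-D3(BJ)/def2-SVP. Every other level here is a single point on those geometries.

B: Two questions, then. How high does the barrier stand at the level of the optimisation, and what does each other level give on those structures?

A: Unless something else is named, barriers are counted from the reactant at its lowest located minimum and given in electronic energy, in the gas phase, at B3LYP-D3(BJ)/def2-SVP. The calculation finds a 1.1 kcal/mol barrier above the reactant at its lowest located minimum, in electronic energy at B3LYP-D3(BJ)/def2-SVP in the gas phase.

B: And the next level, B3LYP/def2-SVP?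

A: That single point brings a 1.5 kcal/mol barrier above the reactant at its lowest located minimum, in electronic energy at B3LYP/def2-SVP//B3LYP-D3(BJ)/def2-SVP in the gas phase.

B: With another basis set?

A: The step then has a 1.2 kcal/mol barrier above the reactant at its lowest located minimum, in electronic energy at B3LYP/6-31G(d)//B3LYP-D3(BJ)/def2-SVP in the gas phase.

B: And the two remaining levels?

A: One single point comes to a 1.9 kcal/mol barrier above the reactant at its lowest located minimum, in electronic energy at M06-2X/6-311+G(d,p)//B3LYP-D3(BJ)/def2-SVP in the gas phase. The other yields a 0.6 kcal/mol barrier above the reactant at its lowest located minimum, in electronic energy at ωB97M-V/def2-TZVP//B3LYP-D3(BJ)/def2-SVP in the gas phase.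

B: What about the whole way from reactant to product?

A: The optimised structures themselves carry a reaction energy that comes to -58.7 kcal/mol between the reactant and the product, each at its lowest located minimum, in electronic energy at B3LYP-D3(BJ)/def2-SVP in the gas phase. The two single points from before give a reaction energy that comes to -58.7 kcal/mol between the reactant and the product, each at its lowest located minimum, in electronic energy at B3LYP/def2-SVP//B3LYP-D3(BJ)/def2-SVP in the gas phase and a reaction energy that comes to -58.9 kcal/mol between the reactant and the product, each at its lowest located minimum, in electronic energy at B3LYP/6-31G(d)//B3LYP-D3(BJ)/def2-SVP in the gas phase. For the remaining pair, the step shows a reaction energy that comes to -65.3 kcal/mol between the reactant and the product, each at its lowest located minimum, in electronic energy at M06-2X/6-311+G(d,p)//B3LYP-D3(BJ)/def2-SVP in the gas phase and a reaction energy that comes to -66.5 kcal/mol between the reactant and the product, each at its lowest located minimum, in electronic energy at ωB97M-V/def2-TZVP//B3LYP-D3(BJ)/def2-SVP in the gas phase.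

B: Back to the saddle point. How far does each single point stand from the level of the optimisation, taken in the same sequence?

A: With B3LYP-D3(BJ)/def2-SVP as the reference, B3LYP/def2-SVP//B3LYP-D3(BJ)/def2-SVP moves the barrier, counted from the reactant at its lowest located minimum, by no more than 0.4 kcal/mol, in electronic energy in the gas phase: the two values count as about the same.

B: The other basis set?

A: With B3LYP-D3(BJ)/def2-SVP as the reference, B3LYP/6-31G(d)//B3LYP-D3(BJ)/def2-SVP moves the barrier, counted from the reactant at its lowest located minimum, by no more than 0.1 kcal/mol, in electronic energy in the gas phase: the two values count as about the same (this shift includes the effect of dropping the dispersion correction).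

B: And the last pair?

A: With B3LYP-D3(BJ)/def2-SVP as the reference, M06-2X/6-311+G(d,p)//B3LYP-D3(BJ)/def2-SVP moves the barrier, counted from the reactant at its lowest located minimum, by no more than 0.8 kcal/mol, in electronic energy in the gas phase: the two values count as about the same. For the last of them, with B3LYP-D3(BJ)/def2-SVP as the reference, ωB97M-V/def2-TZVP//B3LYP-D3(BJ)/def2-SVP moves the barrier, counted from the reactant at its lowest located minimum, by no more than 0.5 kcal/mol, in electronic energy in the gas phase: the two values count as about the same.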